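How far along its path does the saddle point of this step lie, and does that go with its class: `COC(=O)C[C:6]#[N+:5][S-:4].c1coc([C:7]#[CH:8])n1>>COC(=O)C[c:6]1[n:5][s:4][c:7](-c2ncco2)[cH:8]1`?

Let us start with the bonds. Two new bonds have to be made: C6-C8, between the nitrile sulfide's carbon and the terminal carbon of the alkyne, and S4-C7, between the sulfur and the inner carbon of the alkyne. The step drawn here, read from left to right, is a 1,3-dipolar cycloaddition of a nitrile sulfide to an alkyne. Take the two molecules one at a time, and keep the labelled atoms in view.

The first molecule is `COC(=O)C[C:6]#[N+:5][S-:4]`, the nitrile sulfide. Its three reacting atoms stand in a row: C6 is joined to N5 by a triple bond, and N5 is joined to S4 by a single bond. As drawn, N5 bears a formal positive charge and S4 a formal negative charge. S4 is a terminal atom with nothing else on it. C6 carries a methylene group, and that methylene is bonded to the carbonyl carbon of a methyl ester, with one carbon between the carbonyl carbon and C6.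

The second molecule is `[CH:8]#[C:7]c1ncco1`, a terminal alkyne. C7 and C8 are joined by a triple bond, and C8 bears a hydrogen. C7 bears an oxazole ring, attached through the ring carbon that stands between the ring oxygen and the ring nitrogen. The oxazole is a five-membered ring with one oxygen, one nitrogen and three carbons.

Now the other side of the arrow. The product, `COC(=O)C[c:6]1[cH:8][c:7](-c2ncco2)[s:4][n:5]1`, is an isothiazole, a new five-membered ring with one sulfur, one nitrogen and three carbons. Going round it from the sulfur, one meets S4, N5, C6, C8 and C7, and then S4 again. Nothing drawn breaks outright in this step. C6-N5 is a triple bond on the left and a ring bond on the right, and C8-C7 is likewise a triple bond on the left and a ring bond on the right. The pairing of the ends is plain from the labels: the sulfur S4 ends up on the carbon that bears the oxazole, and C6 ends up on the carbon that bears the hydrogen. In the product C6 keeps its methylene group with the ester, C7 keeps the oxazole, and C8 keeps its hydrogen.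

At B3LYP-D3(BJ)/def2-SVP in the gas phase: electronic energies, counted from the complex of the two partners; a bond's progress is the share made of its change in Wiberg bond order between the path's two ends. This step's barrier is 13.5 kcal/mol and its reaction energy -77.6 kcal/mol. The saddle point has C6-C8 at 2.40 Å (bond order 0.20) and S4-C7 at 2.68 Å (bond order 0.19). At the saddle point the two forming bonds have come 16% of their way on the mean; its class, 205 steps computed alike, has a median of 18%, with eight of ten from 16% to 20%: this step lies at the lower edge of that span, within a point of its end. Cut in two at their median reaction energy, -75.4 kcal/mol, these steps part so: the more downhill half has its saddle points at a median of 17%, the other half at 19%: in this class the bonds have come less far at the saddle points of the more downhill steps; this step is of the more downhill half. Beside two other classes computed alike, from the most downhill on, each with its median reaction energy and the median of how far the bonds have come at its saddle points: this step's class, 205 steps: -75.4 kcal/mol, 18%; a rearrangement of an isocyanide to a nitrile, 195 steps: -19.3 kcal/mol, 61%; a 1,3-dipolar cycloaddition of nitrous oxide to an alkene, 71 steps: +0.9 kcal/mol, 42%. Eight of ten or more of the steps of this step's class keep within 2 points of its median; allow for as much on a next step of the class; less far the more downhill that next step is. At the more reliable ωB97M-V/def2-TZVP the median reaction energy for the 1,3-dipolar cycloaddition of nitrous oxide to an alkene would be about -5 kcal/mol in place of +0.9 kcal/mol, so over half of the steps counted for it are downhill, not uphill.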